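`COC(=O)[N-:4][N+:2](C)=[CH2:5].NC(=O)[CH:3]=[CH2:8]`

Which bonds have to be made and which broken here? C5-C3 and N4-C8 are the two to make, and you can read them off the reaction as drawn: `COC(=O)[N-:4][N+:2](C)=[CH2:5].NC(=O)[CH:3]=[CH2:8]>>COC(=O)[N:4]1[N:2](C)[CH2:5][C@H:3](C(N)=O)[CH2:8]1`.

The step drawn here, read from left to right, is a 1,3-dipolar cycloaddition of an azomethine imine to an alkene.

Start on the left. What is the first molecule? It is the azomethine imine: N2 bears a methyl group and a formal positive charge and has a double bond to the methylene carbon C5, while its neighbour N4 bears a formal negative charge and a methoxycarbonyl group. The second molecule is acrylamide, and its double bond C3-C8 joins C3, which bears the carbamoyl group and one hydrogen, to the methylene end C8. And the right side? You find one molecule, a saturated five-membered ring with two neighbouring nitrogens. Go round it once: N4, N2, C5, C3, C8, and back to N4. What is broken? You will find no atom leaving its partner: C5-N2 drops to a single bond, and C3-C8 drops to a single bond. N2 and N4 carry no formal charge in the product, and C3 is a stereocentre, drawn with one defined configuration.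

The two levels differ in how the energy is computed, not in the structures: the geometries are those of B3LYP-D3(BJ)/def2-SVP; each reaction energy is taken between the separate, relaxed molecules of the two sides; electronic energies in the gas phase are used throughout. This step's reaction energy reads -50.0 kcal/mol at B3LYP-D3(BJ)/def2-SVP and -51.8 kcal/mol at ωB97M-V/def2-TZVP: a shift of -1.8 kcal/mol. Among the 238 steps counted for this class, the shift has its median at -1.9 kcal/mol; -2.9 kcal/mol to -0.7 kcal/mol holds eight of ten; among those counted, this step lies inside that span. As to a further step of the class, the class's rule gives that step's reaction energy at ωB97M-V/def2-TZVP as the one at B3LYP-D3(BJ)/def2-SVP less 1.9 kcal/mol, give or take 1.2 kcal/mol, that span's farthest reach from its median; the margin is on the shift between the two levels alone, not on how accurate either level is. Worked on this step, -50.0 kcal/mol less 1.9 kcal/mol makes -51.9 kcal/mol; at ωB97M-V/def2-TZVP the calculation gives -51.8 kcal/mol; the two values lie 0.1 kcal/mol apart, inside the margin.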